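`C[C@H:1]([CH3:9])[Se@:6](c1ccc(Cl)cc1)=[O:3]`

One new bond is needed here and two old ones have to go: H9-O3 forms, H9-C9 breaks and C1-Se6 breaks, and you read all three off the reaction as drawn: `C[C@H:1]([CH3:9])[Se@:6](c1ccc(Cl)cc1)=[O:3]>>C[CH:1]=[CH2:9].Clc1ccc([Se:6][OH:3])cc1`. The step drawn here, read from left to right, is a selenoxide syn elimination.

What is the reactant? It is one molecule, `CC(C)[Se@@](=O)c1ccc(Cl)cc1`, and you can begin at its selenium atom, Se6. Three groups sit on Se6: the oxygen O3, joined by a double bond; a benzene ring with a chlorine para to selenium; and an isopropyl group, joined through C1. The drawing also gives Se6 a defined configuration, with a stereo mark on that atom.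

What sits on C1? One hydrogen, a methyl group that carries no label, and the methyl carbon C9. And on C9? Three hydrogens, and the one that moves is called H9. No bond of the chlorophenyl ring stands among the changes, and the same goes for the unlabelled methyl group.

Now take the atoms bond by bond. H9-C9 breaks and H9-O3 forms. C1-Se6 breaks and C9-C1 rises to a double bond. Where do these atoms lie in the reactant? O3 and C1 are both bonded to Se6, and C9 is bonded to C1, so the heavy atoms involved form a short chain: O3, Se6, C1, C9, with H9 on C9.

What comes out? Two molecules. One is propene, `[CH2:9]=[CH:1]C`, whose new double bond joins C1 and C9; C1 now bears one hydrogen and the methyl group, and C9 bears two hydrogens. The other is a selenenic acid, `[OH:3][Se:6]c1ccc(Cl)cc1`: Se6 now bears the chlorophenyl ring and O3, and O3, singly bonded to selenium, bears H9.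

Both barriers count from the reactant at its lowest located minimum, at B3LYP-D3(BJ)/def2-SVP, with geometries and harmonic frequencies of that level, as an ideal gas at 298.15 K and 1 atm; in this class one molecule passes through the saddle point. Added here are the changes in zero-point energy and thermal enthalpy and the entropy term, which is minus the temperature times the change in entropy. In electronic energy 17.5 kcal/mol, in free energy 14.2 kcal/mol: this reaction's correction comes to -3.3 kcal/mol. 69 reactions counted for the class: a median correction of -3.6 kcal/mol, four in five between -4.3 kcal/mol and -3.0 kcal/mol; here it lies inside that range. Among these reactions a correction of -3.6 kcal/mol brought the electronic barrier to the one in free energy, within a margin of 0.7 kcal/mol, in at least four cases in five. For this reaction the median correction gives 13.9 kcal/mol, the computed barrier 14.2 kcal/mol: a gap of 0.3 kcal/mol, inside the margin. This step's electronic barrier is better taken from ωB97M-V/def2-TZVP, which on the same geometries gives 25.8 kcal/mol.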